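`O=[N+]([O-])[c:3]1[c:12]([O:8][CH2:5][CH:10]=[CH2:6])[cH:13][cH:4][cH:2][cH:1]1`

Two bonds carry this step: C13-C6 forms and O8-C5 breaks. In `O=[N+]([O-])[c:3]1[c:12]([O:8][CH2:5][CH:10]=[CH2:6])[cH:13][cH:4][cH:2][cH:1]1` the allyl chain hangs on O8 through C5, and its other end, C6, is a methylene carbon joined to C10 by a double bond. C13 is the ring carbon next to C12 that bears a hydrogen; on the other side of C12 stands C3 with the nitro group.

What else has to change in the drawing? C12-O8 rises to a double bond, and so does C5-C10, while C10-C6 drops to a single bond. The product `O=[N+]([O-])[C:3]1=[CH:1][CH:2]=[CH:4][C@@H:13]([CH2:6][CH:10]=[CH2:5])[C:12]1=[O:8]` is a cyclohexadienone with the allyl group now on C13, which has become a stereocentre.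

What does the saddle point look like? Six of the labelled atoms, C13, C12, O8, C5, C10 and C6, form a ring there, in a chair shape, and the bonds C13-C4, C4-C2, C2-C1 and C1-C3 lie outside that ring. The saddle point and the minima on both sides were optimised at B3LYP-D3(BJ)/def2-SVP.

How high is the climb at the geometry's own level? A word on convention comes before the number: unless something else is named, an energy here is an electronic energy at B3LYP-D3(BJ)/def2-SVP in the gas phase, and a barrier is counted from the reactant at its lowest located minimum. The calculation finds a barrier of 34.3 kcal/mol in electronic energy above the reactant at its lowest located minimum at B3LYP-D3(BJ)/def2-SVP in the gas phase. For the two sides of the step it yields a reaction energy in electronic energy between the separate, relaxed molecules of the two sides at B3LYP-D3(BJ)/def2-SVP in the gas phase that comes to 13.1 kcal/mol.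

What do single points at the other levels give? With the first of the two M06-2X levels the result is a barrier of 41.2 kcal/mol in electronic energy above the reactant at its lowest located minimum at M06-2X/6-31G(d)//B3LYP-D3(BJ)/def2-SVP in the gas phase. As for the shift, set against B3LYP-D3(BJ)/def2-SVP, M06-2X/6-31G(d)//B3LYP-D3(BJ)/def2-SVP raises the barrier, counted from the reactant at its lowest located minimum, by 6.9 kcal/mol, both in electronic energy in the gas phase.

And with the other basis set? Here the saddle point stands at a barrier of 39.5 kcal/mol in electronic energy above the reactant at its lowest located minimum at M06-2X/6-311+G(d,p)//B3LYP-D3(BJ)/def2-SVP in the gas phase. Set against B3LYP-D3(BJ)/def2-SVP, M06-2X/6-311+G(d,p)//B3LYP-D3(BJ)/def2-SVP raises the barrier, counted from the reactant at its lowest located minimum, by 5.2 kcal/mol, both in electronic energy in the gas phase.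

What remains is the third functional. Computed there is a barrier of 42.0 kcal/mol in electronic energy above the reactant at its lowest located minimum at ωB97X-D/def2-SVP//B3LYP-D3(BJ)/def2-SVP in the gas phase. Set against B3LYP-D3(BJ)/def2-SVP, ωB97X-D/def2-SVP//B3LYP-D3(BJ)/def2-SVP raises the barrier, counted from the reactant at its lowest located minimum, by 7.7 kcal/mol, both in electronic energy in the gas phase.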